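In `O=[C:9](O)[CH:2](O)[C-:8]=[NH2+:7]>>O=[C:9](O)/[C:8]([NH2:7])=[CH:2]\O`, a carboxylic acid group and a hydroxyl group sit on C2, and C2 is bonded to C8, the carbon that bears a formal negative charge and a double bond to N7. In this step a carbon-carbon bond forms, a carbon-carbon bond breaks, a carbon-carbon single bond becomes a double bond and a carbon-nitrogen double bond becomes a single bond; the steps of its class, steps that start from one molecule, taken from a public data set and computed anew, all share this pattern of bonds between the same elements. Of a structure only the changing bonds, and which of them have an atom in common, decide on membership; 9 non-hydrogen atoms is the largest member's size. The reactant is an open chain that runs from C9 through C2 and C8 to N7, and the product is an isomer of it. C9 is the carboxyl carbon, bonded to a carbonyl oxygen and a hydroxyl oxygen. C2 also carries one hydrogen. C8 has only two bonded neighbours, C2 and N7, and carries no hydrogen. N7 bears two hydrogens and a formal positive charge, so the two formal charges stand on adjacent atoms and cancel in the neutral molecule. C9-C2 breaks and C9-C8 forms, which places the carboxyl group on the neighbouring carbon. C8-N7 drops to a single bond, and C8-C2 rises to a double bond. At the saddle point three of the four labelled atoms form a ring, and the other labelled atom lies outside it. New in the product is the carbon-carbon double bond between C8, now bearing the carboxyl group and an amino group, and C2, now bearing its hydroxyl group and one hydrogen; the formal charges are gone. The two barriers are taken from the minimum at the reactant end of the path; one level serves throughout, B3LYP-D3(BJ)/def2-SVP in the gas phase, for geometries and harmonic frequencies too; in this class one molecule passes through the saddle point. Vibrations keep half a quantum each even at absolute zero: the zero-point energy; its change on the way to the saddle point goes into the barrier. -1.6 kcal/mol: that is the correction of this step, whose barrier is 26.0 kcal/mol in electronic energy and 24.4 kcal/mol with zero-point energy. Four in five of 114 counted steps of the class show a correction from -2.2 kcal/mol to -1.3 kcal/mol, median -1.7 kcal/mol; this step's correction lies inside that range. With 1.7 kcal/mol taken off, the electronic barrier met the barrier with zero-point energy within 0.5 kcal/mol in at least four of five counted steps; the same serves for a further step of the class. The rule's answer for this step is 24.3 kcal/mol, the calculated barrier 24.4 kcal/mol; they part by 0.1 kcal/mol: inside the margin.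

How often such an estimate holds was counted on some computed cases of the class; for further cases it may hold less often.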